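`N[CH:2]([OH:1])[CH:7]=[CH2:5]`

An amino group and a hydroxyl group share the carbon C2 in the reaction `N[CH:2]([OH:1])[CH:7]=[CH2:5]>>N/[CH:2]=[CH:7]/[CH2:5][OH:1]`, and C2 is bonded to C7, the inner carbon of a terminal alkene whose outer end is the methylene carbon C5. Sorted by what happens to the bonds, this step stands with steps that start from one molecule, from two public data sets, recomputed alike, in which likewise a carbon-oxygen bond forms, a carbon-oxygen bond breaks, a carbon-carbon single bond becomes a double bond and a carbon-carbon double bond becomes a single bond. The class takes in which changing bonds share an atom and leaves out all else in a structure; in size the members go up to 10 non-hydrogen atoms. The reactant is a hemiaminal built on an open chain of three carbons: C2 is a saturated carbon that carries nitrogen, oxygen and one hydrogen, C7 bears one hydrogen, and C5 bears two. The oxygen O1 is the atom that changes its carbon partner, and it takes its hydrogen along from one end of the chain to the other. C2-O1 breaks and C5-O1 forms. C5-C7 drops to a single bond and C2-C7 rises to a double bond. At the saddle point the reacting atoms O1, C2, C7 and C5 form a ring of four atoms. The product is an open-chain enamine and a primary alcohol: C2 now bears the amino group, one hydrogen and the new double bond to C7, drawn trans to C5, and C5 has become a saturated carbon bearing the hydroxyl group. Electronic energies in the gas phase, barriers from the minimum at the reactant end of the path; both levels on geometries from B3LYP-D3(BJ)/def2-SVP. 63.4 kcal/mol at M06-2X/def2-TZVP, 59.6 kcal/mol at ωB97M-V/def2-TZVP: this step's barrier moves by -3.8 kcal/mol between the two. The class's own record, 302 steps computed alike: a median move of -3.6 kcal/mol, eight of ten from -4.7 kcal/mol to -2.9 kcal/mol: this step lies inside that span. What carries over to a next step computed alike is the barrier at M06-2X/def2-TZVP plus the class's median, with an allowance of 1.1 kcal/mol, as an estimate of the barrier at ωB97M-V/def2-TZVP: it held in eight of ten or more of these steps. Left as it stands, this step's 63.4 kcal/mol at M06-2X/def2-TZVP lies 3.8 kcal/mol from its barrier at ωB97M-V/def2-TZVP; adding the median gives 59.8 kcal/mol and leaves 0.2 kcal/mol: within the allowance. This step is itself among the 302 steps counted.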